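`C[C@H:8]1[CH:7]=[C:5](c2ccco2)[CH2:2][S:9]1(=O)=O`

The bonds that have to change are C8-S9, C2-S9, C8-C7, C5-C2 and C7-C5, all of them in `C[C@H:8]1[CH:7]=[C:5](c2ccco2)[CH2:2][S:9]1(=O)=O>>C/[CH:8]=[CH:7]/[C:5](c1ccco1)=[CH2:2].O=[S:9]=O`. The step drawn here, read from left to right, is a cheletropic loss of sulfur dioxide from a 3-sulfolene to a diene.

Take the starting material as a synthetic chemist reads it. It is one molecule built around a five-membered ring of S9, C2, C5, C7 and C8. S9 is the sulfur, and it carries two oxygens, each drawn with a double bond. In the ring, S9 is bonded to C2 and to C8. C2 is a plain methylene carbon with two hydrogens. C8 bears one hydrogen and a methyl group, and it is the one stereocentre in the molecule. The ring has one double bond, between C5 and C7. C7 bears a single hydrogen, and C5 carries a furan ring, attached through the furan carbon next to its oxygen. That furan is a second five-membered ring, and none of its bonds is on the list of changes.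

Two bonds break, C8-S9 and C2-S9, both to the same sulfur, and the sulfur leaves with its two oxygens as sulfur dioxide. The four ring carbons stay joined in one chain. C8-C7 rises to a double bond, C5-C2 rises to a double bond, and C7-C5 drops to a single bond. The new diene has a methylene end at C2 and the furan ring on C5. Its new double bond at C8 is drawn trans, with the methyl group on C8 opposite C5 on C7, and C8 is no longer a stereocentre.

Both barriers are electronic energies in the gas phase, counted from the reactant at its lowest located minimum, on geometries from B3LYP-D3(BJ)/def2-SVP. This step's barrier is 19.6 kcal/mol at B3LYP-D3(BJ)/def2-SVP and 33.3 kcal/mol at ωB97M-V/def2-TZVP: it moves by +13.7 kcal/mol. The class's own record, 477 steps computed alike: a median move of +14.2 kcal/mol, eight of ten from +13.2 kcal/mol to +15.4 kcal/mol: this step lies inside that span. What to allow for on a next step of this class computed alike: 1.2 kcal/mol around the barrier at B3LYP-D3(BJ)/def2-SVP with the class's median added, as in eight of ten or more of these steps. For this step the sum is 33.8 kcal/mol and the barrier at ωB97M-V/def2-TZVP 33.3 kcal/mol: 0.5 kcal/mol apart, within the allowance.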